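`C/[CH:6]=[CH:9]/[CH:7]=[CH2:5].CO/[CH:4]=[CH:8]/C#N`

Looking at the two drawings, the forecaster thought of a ring closure in which both new carbon-carbon bonds are made in the same step, though it expected them to be made unevenly. The structures themselves are quickly read. One molecule is a four-carbon chain of two double bonds with a methyl group on C6 and a bare methylene end at C5. The other is an alkene with a methoxy group on C4 and a cyano group on C8. In the product `CO[C@H:4]1[C@H:8](C#N)[CH2:5][CH:7]=[CH:9][C@@H:6]1C` C5-C8 forms and C6-C4 forms, which closes a six-membered ring.

The forecaster reasoned that the cyano group would pull electron density out of the alkene, but mistook C8 for its electrophilic end, which is in fact C4, the carbon farther from the cyano group. It reasoned that the methoxy group would push density back in and undo part of that help. The barrier should therefore sit somewhat above that of an alkene carrying the cyano group alone, the forecaster argued, once the cost of bringing two molecules together is counted. On the bonds, the forecaster judged C5 to be the more nucleophilic end of the chain and expected it to pair readily with the supposedly electrophilic C8, so that this contact would be the tighter one at the saddle point. The forecaster thought that the bond between the methyl-bearing C6 and the methoxy-bearing C4 would trail, since both carbons should be less polarised toward bonding (probably wrong for C4, which is the alkene's real electrophilic end) and their substituents would get in each other's way. With one bond along and the other trailing, the forecaster concluded that the transition state would be central.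

Now to the calculation, beginning with names: partner A is `[CH2:5]=[CH:7]/[CH:9]=[CH:6]/C`, which bears C5, C6, C7 and C9, and partner B is `CO/[CH:4]=[CH:8]/C#N`, which bears C4 and C8. The reacting atoms form a ring of six atoms at the endo saddle point, and the path runs in one stage. The optimised saddle point has a C5-C8 distance of 2.21 Å at the transition state. For this contact, the forecast of 2.15 Å for C5-C8 was 0.06 Å too short, which counts as a hit. At the substituted end of the ring the same structure shows a C6-C4 distance of 2.19 Å. The forecast of 2.40 Å for C6-C4 was 0.21 Å too long.

How far have the bonds come? A word on definitions: charges are IAO charges and bond orders are Wiberg bond orders in the IAO basis, at B3LYP-D3(BJ)/def2-SVP. By that count C5-C8 has made 39% of its change in bond order at the transition state, and C6-C4 has made 40% of its change in bond order. Averaged over the pair, the two forming bonds have made 39% of their change in bond order on average. On where the saddle point lies along the path, the blind forecast that the transition state would be central does not hold: this is an early transition state.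

That leaves the height of the climb. The convention is this: what follows is free energy (harmonic, 1 M) at ωB97X-D/def2-TZVP on geometries from B3LYP-D3(BJ)/def2-SVP in the gas phase wherever nothing else is named, with each barrier counted from the separated molecules. The geometry has its price, as the 23.5 kcal/mol of electronic energy to distort partner A, the 14.9 kcal/mol of electronic energy to distort partner B and the electronic interaction energy of -17.4 kcal/mol between them add up to the barrier of 21.0 kcal/mol in electronic energy above the separated molecules at B3LYP-D3(BJ)/def2-SVP in the gas phase. Across the methods tried, keeping the structures of the saddle point and of the minima on both sides as B3LYP-D3(BJ)/def2-SVP gave them, the barrier in free energy (harmonic, 1 M) above the separated molecules in the gas phase is 34.1 kcal/mol at B3LYP-D3(BJ)/def2-SVP, 35.6 kcal/mol at M06-2X/6-31G(d), 39.3 kcal/mol at M06-2X/def2-TZVP, 40.1 kcal/mol at ωB97M-V/def2-TZVP and 41.6 kcal/mol at ωB97X-D/def2-TZVP. As to the height, the blind forecast of 31.0 kcal/mol for the barrier in free energy (harmonic, 1 M) above the separated molecules at ωB97X-D/def2-TZVP//B3LYP-D3(BJ)/def2-SVP in the gas phase was 10.6 kcal/mol too low.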